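Two small molecules are drawn: a secondary amine with two methyl groups on nitrogen, and an amide whose carbonyl carbon carries one hydrogen and an amino group. The whole change reads `C[NH:5][CH3:9].N[CH:6]=[O:8]>>C[N:5]=[CH2:9].N[CH2:6][OH:8]`. Partner A is `C[NH:5][CH3:9]`, which bears H5, H9, N5 and C9, and partner B is `N[CH:6]=[O:8]`, which bears C6 and O8. Two hydrogens cross over: H5-C6 and H9-O8 form, N5-H5 and C9-H9 break. The products as drawn are an imine and an amino alcohol. The reacting atoms form a ring of six atoms at the transition state. Where the path begins and where it ends, the molecules lie side by side in one complex.

In the order reactant end of the path, transition state, product end, the bonds that change have these Wiberg orders (IAO basis, at B3LYP-D3(BJ)/def2-SVP): H5-C6 0.00, 0.42, 0.93; H9-O8 0.01, 0.58, 0.75; N5-H5 0.91, 0.50, 0.00; C9-H9 0.94, 0.31, 0.00; C9-N5 1.03, 1.38, 1.98; C6-O8 1.76, 1.21, 1.02.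

The transition state has a single imaginary frequency of 1620i cm-1; of the stretching of the four forming and breaking bonds in that mode H5-C6 and N5-H5 make up the largest shares, 36% and 31%.

The IAO charges on the named atoms, at B3LYP-D3(BJ)/def2-SVP, in e, again at the reactant end of the path, the transition state and the product end: H5 0.22, 0.18, 0.09; N5 -0.39, -0.24, -0.22; C9 -0.27, -0.29, -0.10; H9 0.10, 0.26, 0.32; O8 -0.46, -0.46, -0.56; C6 0.32, 0.12, 0.09.

C6 is the carbonyl carbon of the amide, flanked by the amino group and by O8, and it is the atom that receives H5. In the computed charges, on the way to the transition state C6 has become more negative by 0.20 e: the largest such shift among the named atoms. H9 is the hydrogen that leaves the methyl carbon C9 for the carbonyl oxygen, and N5 is the amine nitrogen, bonded to C9 and to the untouched methyl group. For these two atoms, on the way to the transition state H9 and N5 have become more positive by 0.16 e and 0.15 e: the two largest such shifts among the named atoms. Both of them belong to the amine, and for that molecule the calculation finds that partner A as a whole bears a net charge of +0.27 e at the transition state: it has given up that much negative charge to the other partner.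

Added up over the changing bonds that end at one atom, the Wiberg orders at the reactant end of the path, at the transition state and at the product end come to: C6 (H5-C6 and C6-O8): 1.76, 1.63, 1.95, lowest at the transition state; H9 (H9-O8 and C9-H9): 0.95, 0.89, 0.75, at the transition state neither lowest nor highest by as much as 0.10; N5 (N5-H5 and C9-N5): 1.94, 1.88, 1.98, at the transition state neither lowest nor highest by as much as 0.10.

For this double hydrogen transfer from the amine to the carbonyl group, the computed climb is a barrier of 68.2 kcal/mol in electronic energy above the separated molecules at ωB97M-V/def2-TZVP//B3LYP-D3(BJ)/def2-SVP in the gas phase.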